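Bonds to make and break in `C1COC(/[CH:5]=[CH:9]\[CH2:4][SiH3:2])O1>>C1COC([C@@H:5]([SiH3:2])[CH:9]=[CH2:4])O1`: Si2-C5 forms, Si2-C4 breaks.

The step drawn here, read from left to right, is a 1,3-silyl shift of an allylsilane.

Reactant, `[SiH3:2][CH2:4]/[CH:9]=[CH:5]\C1OCCO1`, read from its left end: a silyl group, silicon Si2 with three hydrogens, sits on the methylene carbon C4. C4 is joined to C9, C9 is double-bonded to C5, and C5 carries the rest of the molecule. That rest is a dioxolane ring. The ring has five atoms: two oxygens, two methylene carbons and one acetal carbon between the two oxygens. As drawn, C4 and the acetal carbon stand cis across the C5-C9 double bond.

Product, `[CH2:4]=[CH:9][C@H:5]([SiH3:2])C1OCCO1`: Si2 now sits on C5, with its three hydrogens still on it. C5 has become a saturated carbon bearing four different things: Si2, one hydrogen, the acetal carbon and C9. It is a stereocentre, drawn as one configuration. C9 keeps its one hydrogen, and C4 ends as a terminal methylene, so the product has a vinyl group on C5.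

Now the two remaining bond changes, both inside the chain of three carbons. C4-C9 rises to a double bond. C9-C5 drops to a single bond. So the double bond moves one position along C4, C9, C5, and silicon goes from one end of that chain to the other, with C9 bonded to it in neither structure.

What sits at the reacting atoms, as drawn: C4 bears two hydrogens besides its bonds to Si2 and C9. C9 bears one hydrogen. C5 is the substituted end of the chain: the acetal carbon stands directly on it, which places two oxygens one atom away from C5. Apart from the carbon it is bonded to, Si2 bears only hydrogens. The ring bonds are the same in both drawn structures, and none of them is among the bonds that change.

Energies are electronic, at B3LYP-D3(BJ)/def2-SVP in the gas phase, counted from the minimum at the reactant end of the path; how far a bond has come means the share made of its change in Wiberg bond order between the path's two ends. 51.0 kcal/mol up to the saddle point, -0.7 kcal/mol from end to end of the path. The saddle point has Si2-C5 at 2.39 Å (bond order 0.23) and Si2-C4 at 2.37 Å (bond order 0.25). On the mean the two forming and breaking bonds have come 50% of their way at the saddle point; the 45 steps of its class computed alike show a median of 52%, eight of ten between 50% and 54%: this step lies at the lower edge of that span, within a point of its end. Halved at the median of their reaction energies, +4.2 kcal/mol, these steps show a median of 51% at the saddle points of the less uphill half and of 53% in the other half: in this class the bonds have come less far at the saddle points of the less uphill steps; this step is of the less uphill half. Three classes computed alike, in the order of their median reaction energies, each with that median and with the median of how far the bonds have come at its saddle points: a 1,3-dipolar cycloaddition of a nitrile sulfide to an alkene, 662 steps: -34.8 kcal/mol, 27%; a propargyl Claisen-type [3,3]-sigmatropic rearrangement to an allene, 120 steps: -24.9 kcal/mol, 38%; this step's class, 45 steps: +4.2 kcal/mol, 52%. Of every 100 steps of this step's class 0 have the bond in Si2-C5's place further along at the saddle point, 100 the one in Si2-C4's place, and in 0 the two are level or no call can be made; in this step Si2-C4 is the further along. Eight of ten or more of the steps of this step's class keep within 2 points of its median; allow for as much on a next step of the class; less far the less uphill that next step is. At the more reliable ωB97M-V/def2-TZVP the median reaction energy for the 1,3-dipolar cycloaddition of a nitrile sulfide to an alkene would be about -45 kcal/mol in place of -34.8 kcal/mol.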